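`CCOC(=O)c1ccc[c:4]([O:9][C:2](SC)=[S:6])c1`

C4-S6 and C4-O9 are the two bonds at stake in `CCOC(=O)c1ccc[c:4]([O:9][C:2](SC)=[S:6])c1>>CCOC(=O)c1ccc[c:4]([S:6][C:2](SC)=[O:9])c1`. As drawn, from left to right, this step is a 1,3 shift of an aryl group from oxygen to sulfur in O-aryl thiono compounds.

What is the molecule on the left? It is an ethyl ester of benzoic acid, `CCOC(=O)c1ccc[c:4]([O:9][C:2](=[S:6])SC)c1`, whose six-membered ring carries another substituent at C4. One ring carbon bearing hydrogen stands between C4 and the ring carbon that holds the ester group, which places the two substituents meta to each other. The substituent at C4 begins with O9, an oxygen that links the ring to C2. C2 has a double bond to S6, which is terminal, and a single bond to a methylsulfanyl group.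

What is the molecule on the right? It is `CCOC(=O)c1ccc[c:4]([S:6][C:2](=[O:9])SC)c1`, an isomer of the molecule on the left. Here S6 links the ring to C2. C2 has a double bond to O9, which is terminal, and a single bond to a methylsulfanyl group.

Which bonds are new and which are gone? C4-S6 is the new bond on the product side, and C4-O9 is lost. O9-C2 rises to a double bond, and C2-S6 drops to a single bond.

What sits at the reacting atoms? C4 is a ring carbon, and each of its two ring neighbours bears hydrogen. C2 carries no hydrogen and has three partners on each side of the arrow: O9, S6 and the sulfur of the methylsulfanyl group.

All energies are electronic energies in the gas phase; reaction energies are differences between the reactant and the product, each at its lowest located minimum; the two levels differ in how the energy is computed, not in the structures: the geometries are those of B3LYP-D3(BJ)/def2-SVP. This step's reaction energy reads -13.7 kcal/mol at M06-2X/def2-TZVP and -14.9 kcal/mol at ωB97M-V/def2-TZVP: the reaction energy shifts by -1.2 kcal/mol. For this class (253 counted steps), the shift has its median at -1.2 kcal/mol; -1.5 kcal/mol to -1.1 kcal/mol holds eight of ten; this step is among those counted and lies inside that span. For a further step in this class, take 1.2 kcal/mol off the value at M06-2X/def2-TZVP, and the result estimates that step's reaction energy at ωB97M-V/def2-TZVP, allowing 0.3 kcal/mol, that span's farthest reach from its median; what the margin covers is the shift's spread among the counted steps, not the error of either level. On this step -13.7 kcal/mol less 1.2 kcal/mol gives -14.9 kcal/mol, which is the value computed at ωB97M-V/def2-TZVP to the tenth; the rule aside, 1.2 kcal/mol separates the value at M06-2X/def2-TZVP from the value at ωB97M-V/def2-TZVP.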